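`[Pd+:1](<-[P:4](C(C)C)(C(C)C)C(C)C)(<-[OH:5][B-:2](O)(O)[c:6]1sccc1)[c:3]1sc(nc1CC)NC(=O)N1CCN(CC1)C(=O)[C@H]1CN(CCN1)C(C)C>>[Pd:1](<-[P:4](C(C)C)(C(C)C)C(C)C)([c:6]1cccs1)([c:3]1sc(NC(N2CCN(CC2)C([C@@H]2NCCN(C2)C(C)C)=O)=O)nc1CC)<-[OH:5][B:2](O)O`

The bond Pd1-C6 is completed, and C6-B2 is lost. The step is an aryl transfer from boron to palladium (a transmetalation). Palladium carries P4, C3 of the thiazole ring and O5 of the boronate, and B2 holds O5, the other hydroxyl groups and the thienyl carbon C6. P4 belongs to triisopropylphosphine. Both energies and geometries were obtained with a neural network potential, OrbMol v2. C6 already touches Pd1 at the start, though the drawing shows no bond between the two. This is one step of the cycle, from a complex taken as formed.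

The forecaster began from the drawing alone. The centre was taken as a cationic square-planar palladium with the ring of Pd1, O5, B2 and C6 already preorganised, and the forecaster reasoned that no ligand had to leave before the transfer. The anionic boron was judged to make the carbon-boron bond long and polarised, and the electron-rich thienyl carbon next to sulfur looked ready to migrate, which pointed to a low barrier. The forecaster kept that barrier above vanishing, as the strained ring had to tighten and the phosphine opposite C6 was thought to weaken the incoming bond. At the transition state C6 was placed near its final distance from palladium yet still stretched, with the bond to boron well extended as boron began to flatten. Afterwards boron was pictured as neutral and trigonal, with O5 left as a weak donor opposite C3. The loss of charge separation and the new metal-carbon bond argued for a clearly exothermic step, partly offset by losing the strong attraction between palladium and anionic oxygen and by placing the carbons cis to each other.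

Gas-phase electronic energy is meant, measured from the first minimum, unless said otherwise. The calculation locates a saddle point 8.7 kcal/mol above the start in electronic energy. One initial conformer underlies the barrier. For the barrier in electronic energy the guess stood at 10.0 kcal/mol, 1.3 kcal/mol too high. The potential was trained to match ωB97M-V in def2-TZVPD. The same path carries a free energy barrier of 8.7 kcal/mol at 298 K (Grimme's treatment of low modes). Counted from the start, the final form is 7.8 kcal/mol lower in electronic energy. The guess of -14.0 kcal/mol for end minus start in electronic energy came out 6.2 kcal/mol too low. In free energy at 298 K, end minus start is -8.0 kcal/mol. The final form faces a return barrier of 16.5 kcal/mol in electronic energy.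

The geometry follows the ring of Pd1, O5, B2 and C6. Around Pd1, C6 faces P4 and O5 faces C3 at the top of the barrier. Pd1-C6 goes from 2.40 Å in the starting form to 2.17 Å at the top of the barrier and to 2.05 Å in the final form. For the forming bond at the saddle point the forecast came to 2.23 Å, 0.06 Å too long. C6-B2 is 1.65 Å in the starting form and 1.95 Å at the top of the barrier. The guess for the breaking bond at the transition state, 1.88 Å, proved 0.07 Å too short. The sum of the three oxygen-boron-oxygen angles at B2 goes from 330° in the starting form to 340° at the top of the barrier and to 360° in the final form. The angle C6-Pd1-O5 goes from 67° through 75° at the top of the barrier to 84°. The angle C3-Pd1-O5 goes from 173° through 171° at the top of the barrier to 167°. Pd1-P4 runs from 2.28 Å in the starting form to 2.32 Å at the top of the barrier and to 2.39 Å in the final form. Pd1-C3 keeps the value 1.97 Å from start to end.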